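`FC(F)[C@@:6]12O[C@@H:7]([CH:9]=[CH:4]1)[C:2](C(F)(F)F)=[C:8]2C(F)(F)F>>FC(F)[c:6]1o[cH:7][c:2](C(F)(F)F)[c:8]1C(F)(F)F.[CH:4]#[CH:9]`

`Fc1ccc([C@@:6]23O[C@@H:7]([CH:9]=[CH:4]2)[C:2](C(F)(F)F)=[C:8]3C(F)(F)F)cc1>>Fc1ccc(-[c:6]2o[cH:7][c:2](C(F)(F)F)[c:8]2C(F)(F)F)cc1.[CH:4]#[CH:9]`

As drawn, from left to right, either reaction is a retro-Diels-Alder loss of an alkyne from a 7-oxanorbornadiene to a furan.

Both reactions share one skeleton and one set of bond changes. Each reactant is a bicycle in which a single oxygen bridge spans a six-membered carbon ring. The two bridgehead atoms are C6 and C7, and each is bonded to that oxygen. Two carbon bridges also join them. In one, C4 is attached to C6 and C9 to C7, with a double bond between C4 and C9, and both atoms carry hydrogen. In the other, C8 is attached to C6 and C2 to C7, with a double bond between C8 and C2, and each of these atoms carries a trifluoromethyl group. C7 carries a hydrogen.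

In both reactions two bonds break, C6-C4 and C7-C9, and the drawing shows no bond forming between atoms that were apart. C9-C4 becomes the triple bond of acetylene. C6-C8 rises to a double bond, C2-C7 rises to a double bond, and C8-C2 drops to a single bond. The oxygen stays attached to C6 and C7 and becomes the ring oxygen of a furan.

The difluoromethyl member and the 4-fluorophenyl member differ only in the group on C6, which each name states. That group sits directly on a reacting atom, one whose bond to C4 breaks. In the furan it stays on C6, next to the ring oxygen, while the trifluoromethyl groups stay on C8 and C2. Each reaction gives its substituted furan and acetylene.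

For either member a barrier is the height above the reactant at its lowest located minimum; two barriers that lie 1.0 kcal/mol or less apart count as too close to call; both kinds of energy rest on the geometries computed at B3LYP-D3(BJ)/def2-SVP, and the harmonic frequencies are computed there too; all barriers here come from one level, B3LYP-D3(BJ)/def2-SVP, in the gas phase; a free energy here means 298.15 K and an ideal gas at 1 atm for every molecule.

For the difluoromethyl member the barrier in electronic energy is 37.0 kcal/mol, for the 4-fluorophenyl member it is 33.9 kcal/mol; between the two lies a gap of 3.1 kcal/mol, the 4-fluorophenyl member being the lower.

The difluoromethyl member's barrier stands at 33.4 kcal/mol and the 4-fluorophenyl member's at 31.2 kcal/mol in free energy; between the two lies a gap of 2.2 kcal/mol, the 4-fluorophenyl member being the lower.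

The barriers move by -3.6 kcal/mol for the difluoromethyl member and by -2.7 kcal/mol for the 4-fluorophenyl member between electronic energy and free energy; the gap, the 4-fluorophenyl member's barrier less the difluoromethyl member's, goes from -3.1 kcal/mol to -2.2 kcal/mol: a move of 0.9 kcal/mol.

Among 202 counted pairs that 157 reactions of the class form, the same change of the kind of energy moves a barrier by 3.7 kcal/mol in the median and a pair's gap by 0.2 kcal/mol, sizes without sign; eight of ten gaps move by 0.5 kcal/mol or less; counted over the 95 pairs whose gap is called in electronic energy: the same order in free energy in 82, the other order in none, too close to call in 13; the count takes in this pair too.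

Should a further pair of this class come up, the gap in free energy is usually found within 0.5 kcal/mol of the gap in electronic energy; a single barrier is another matter: its median move, 3.7 kcal/mol, is at least twice the gap's, 0.2 kcal/mol; how true the harmonic treatment is lies outside these numbers.

This pair's own move of the gap, 0.9 kcal/mol, lies beyond the 0.5 kcal/mol that covers eight cases of ten; the 4-fluorophenyl member has the lower barrier in electronic energy and in free energy alike: the order holds.

How often such an estimate holds was counted on some computed cases of the class; for further cases it may hold less often.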